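What has to happen to the bonds in `Br[C:7](/[CH:9]=[CH:6]\[CH:2]=[CH2:8])=[CH2:3]>>Br[C:7]1=[CH:9][CH:6]=[CH:2][CH2:8][CH2:3]1`, and how high is the barrier on the way?

Begin with the bonds, one at a time. C8-C3 forms, and it is the one new bond of the step: it joins the two ends of the chain. Nothing else has to be made, and no bond breaks. The rest is a reshuffling of bond order along the chain. C7-C3 drops to a single bond. C6-C9 drops to a single bond. C8-C2 drops to a single bond. Those three are the double bonds of the open chain. C9-C7 rises to a double bond, and C2-C6 rises to a double bond; those two are the single bonds that link the three double bonds.

Now walk along the drawn structure. C3 is a methylene end, doubly bonded to C7. C7 carries the bromine and links through a single bond to C9. C9 is doubly bonded to C6, and the drawing puts C7 and C2 on one side of that double bond, a cis arrangement. C2 is singly bonded to C6 and doubly bonded to C8, the other methylene end. That makes a chain of six carbons, so joining its two ends gives a six-membered ring.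

Then read the right-hand side. The ring holds two double bonds, one shared by C7 and C9, the other by C6 and C2, with a single bond between C9 and C6. C3 and C8 are now neighbouring methylene groups. Each carries two hydrogens on both sides of the arrow, and C9, C6 and C2 keep one each, so no hydrogen moves. The bromine stays on C7. The left side has three double bonds; the right side has two, plus the one new ring bond. All six changes belong to this one step, so one saddle point stands between the open chain and the ring. How high is it?

Each number in a solvent rests on single points at the gas-phase geometries, in electronic energy at B3LYP-D3(BJ)/def2-SVP, and is set against the gas phase; the barrier is counted from the minimum at the reactant end of the path; up to 0.5 kcal/mol counts as about the same. The calculation finds a barrier of 19.3 kcal/mol in the gas phase for this ring closure. Acetonitrile lowers the barrier by 0.5 kcal/mol in the conductor-like model and lowers it by 1.1 kcal/mol in SMD: the first counts as about the same as in the gas phase. Toluene lowers the barrier by 0.2 kcal/mol in the conductor-like model and lowers it by 0.8 kcal/mol in SMD: the first counts as about the same as in the gas phase. Acetonitrile and toluene leave the barrier about where the other does, 0.3 kcal/mol apart, both in the conductor-like model. Charges are IAO charges. The labelled atoms are the six chain carbons as drawn, C3, C7, C9, C6, C2 and C8, and at them C8-C3 forms, C7-C3, C6-C9 and C8-C2 each drop to a single bond, and C9-C7 and C2-C6 each rise to a double bond. At the transition state the labelled atoms bear about as much charge, signs aside, as at the reactant end of the path. Take 100 steps computed alike whose labelled atoms bear about as much charge, signs aside, at the transition state: acetonitrile in the conductor-like model lowers the barrier in 51 of them, leaves it about the same in 33 and raises it in 16; this step is among the 33 with about the same barrier; in SMD acetonitrile lowers this step's barrier.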